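`[CH:5]#[N+:3][CH2-:4].C[C:9]#[C:2]c1ccccn1>>C[C:9]1=[C:2](c2ccccn2)[CH2:4][N:3]=[CH:5]1`

`C[C:5]#[N+:3][CH2-:4].C[C:9]#[C:2]c1ccccn1>>C[C:5]1=[N:3][CH2:4][C:2](c2ccccn2)=[C:9]1C`

Read from left to right, both reactions drawn here are of one class: each is a 1,3-dipolar cycloaddition of a nitrile ylide to an alkyne.

Both reactions use one alkyne: a propynyl chain on a pyridine ring, with C9 carrying a methyl group and C2 bonded to the ring carbon next to the pyridine nitrogen. The nitrile ylide has one backbone in both reactions as well: C5 is triple-bonded to a positively charged N3, and N3 is bonded to C4, a methylene end with a negative formal charge. For the hydrogen member and the methyl member alike, two bonds form, C5-C9 and C4-C2, and none is drawn as breaking. C9-C2, a triple bond in the alkyne, is a double bond in the product. The one change is the group on C5: the hydrogen member has a hydrogen there, the methyl member a methyl group. That group sits directly on a reacting atom, one that gains a bond. Each product is a five-membered ring made of C9, C2, C4, N3 and C5, with a second double bond in the ring, from nitrogen to carbon. The pyridine ring stays on C2, and C4 is now a ring methylene. The methyl member's product has methyl groups on both C9 and C5.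

Every barrier below is computed at B3LYP-D3(BJ)/def2-SVP in the gas phase; for either member a barrier is the height above the separated molecules; both kinds of energy are computed on one set of geometries, optimised at B3LYP-D3(BJ)/def2-SVP, with the harmonic frequencies from there; at 1.0 kcal/mol or less a gap counts as too close to call; the free energies are for 298.15 K, each molecule taken as an ideal gas at 1 atm; two freely moving molecules have become one body at the saddle point, which trades translation and rotation for vibration, and the free energy counts this trade where the electronic energy does not.

In electronic energy the barrier is 5.5 kcal/mol for the hydrogen member and 4.3 kcal/mol for the methyl member; the gap is 1.2 kcal/mol, and the lower barrier is the methyl member's.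

For the hydrogen member the barrier in free energy is 19.8 kcal/mol, for the methyl member it is 17.4 kcal/mol: the methyl member has the lower barrier, by 2.4 kcal/mol.

The change from electronic energy to free energy moves the hydrogen member's barrier by +14.3 kcal/mol and the methyl member's by +13.1 kcal/mol; the gap, the methyl member's barrier less the hydrogen member's, goes from -1.2 kcal/mol to -2.4 kcal/mol: a move of 1.2 kcal/mol.

For the 164 pairs counted in this class, which 191 reactions make up, 12.4 kcal/mol is the median size of a barrier's move and 0.5 kcal/mol that of a gap's; eight of ten gaps move by 1.1 kcal/mol or less; 113 of the pairs have a gap that is called in electronic energy: in free energy the order is kept in 100 of these, turned round in 1 and too close to call in 12; the count takes in this pair too.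

If a further pair of this class is in question, the gap in free energy is estimated as the gap in electronic energy, plus or minus 1.1 kcal/mol in eight cases of ten; a barrier by itself moves by 12.4 kcal/mol in the median, at least twice as far as a gap (0.5 kcal/mol); none of these numbers says how accurate the harmonic treatment is.

The gap of this pair moves by 1.2 kcal/mol, which lies beyond the 1.1 kcal/mol that covers eight cases of ten; and the order stands: the lower barrier is the methyl member's in electronic energy and in free energy.

How often such an estimate holds was counted on some computed cases of the class; for further cases it may hold less often.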